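The 2-fluorophenyl member: `N#C[C:9]1=[C:4](c2ccccc2F)[C@H:2]2O[C@@H:1]1[CH:7]=[CH:5]2>>N#C[c:9]1[c:4](-c2ccccc2F)[cH:2]o[cH:1]1.[CH:5]#[CH:7]`

The cyclopropyl member: `N#C[C:9]1=[C:4](C2CC2)[C@H:2]2O[C@@H:1]1[CH:7]=[CH:5]2>>N#C[c:9]1[c:4](C2CC2)[cH:2]o[cH:1]1.[CH:5]#[CH:7]`

The two reactions shown share their class: either one, taken from left to right as drawn, is a retro-Diels-Alder loss of an alkyne from a 7-oxanorbornadiene to a furan.

One change separates the two structures: C4 carries a 2-fluorophenyl group in the 2-fluorophenyl member and a cyclopropyl group in the cyclopropyl member. Left-hand side, both reactions: one bicyclic molecule. Its bridgehead carbons C1 and C2 are joined by three bridges: a single oxygen, the two-carbon unit C7-C5 drawn as a double bond, and the two-carbon unit C9-C4, also drawn as a double bond, with the cyano group on C9. Right-hand side, both reactions: two separate molecules, a furan whose five-membered ring holds C1, C2, C4, C9 and the oxygen, and the alkyne made of C5 and C7.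

Two bonds break: C2-C5 and C1-C7. No new bond joins atoms that were unbonded on the left. Between atoms that were already bonded, C2-C4 and C9-C1 gain double-bond character in the furan, and C4-C9 drops to a single bond. C7-C5, a double bond on the left, is a triple bond on the right.

The changed group stands on C4 on both sides, an atom whose bonds change: C2-C4 and C4-C9 both end there. C4 is next to C2, an end of the broken C2-C5. C1, an end of the broken C1-C7, lies two bonds from C4, through C9.

Two reaction energies within 1.0 kcal/mol of each other are too close to call; otherwise the more negative one is named as the lower; the level B3LYP-D3(BJ)/def2-SVP and the gas phase are common to the four reaction energies; both reaction energies are defined alike: the difference between the separate, relaxed molecules of the two sides, with the left-hand side subtracted; neither kind of energy has structures of its own: structures and harmonic frequencies are those of B3LYP-D3(BJ)/def2-SVP; the conditions behind a free energy are an ideal gas at 1 atm for each molecule, and 298.15 K; one molecule ends as two in both reactions: translation and rotation are gained at the cost of vibration, a gain of entropy that the free energy counts and the electronic energy does not.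

Taken in electronic energy, the reaction energy is 19.4 kcal/mol in the 2-fluorophenyl member's case and 18.1 kcal/mol in the cyclopropyl member's: a difference of 1.3 kcal/mol, and the cyclopropyl member lies lower.

In free energy, 4.1 kcal/mol is computed as the reaction energy of the 2-fluorophenyl member, 4.7 kcal/mol as that of the cyclopropyl member: too close to call, the difference being 0.6 kcal/mol.

Run the cyclopropyl member's reaction forwards and the 2-fluorophenyl member's backwards, on paper: the energy of that exchange is the cyclopropyl member's reaction energy less the 2-fluorophenyl member's.

Between electronic energy and free energy the shifts in reaction energy are -15.3 kcal/mol for the 2-fluorophenyl member, -13.4 kcal/mol for the cyclopropyl member; the difference between the two changes by 1.9 kcal/mol, from -1.3 kcal/mol to +0.6 kcal/mol.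

For 202 counted pairs from 157 reactions of the class, signs aside, the median is 15.3 kcal/mol for a reaction energy's shift and 0.3 kcal/mol for a difference's change, and 1.3 kcal/mol bounds the change in eight pairs out of ten; 108 pairs can be ranked in electronic energy, and in free energy the ranking is unchanged in 94, reversed in none and lost, as too close, in 14; this pair is one of the pairs counted for the class.

If a further pair from the class is to be judged, the difference in free energy can be put equal to the one in electronic energy, a rule that is off by 1.3 kcal/mol or less eight times out of ten; of the 108 ranked pairs the ranking survives in 94; single reaction energies are shifted at least twice as much, 15.3 kcal/mol against 0.3 kcal/mol in the median; whether the harmonic treatment is right in itself, these counts do not say.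

The rule, applied to this pair, misses by 1.9 kcal/mol, outside the 1.3 kcal/mol allowed; the ranking that can be given in electronic energy, with the cyclopropyl member lower, is too close to call in free energy.

How often such an estimate holds was counted on some computed cases of the class; for further cases it may hold less often.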